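One small aminonitrile, `[CH3:3][NH:5][CH2:11][C:6]#[N:7]`, and five things it can do to itself. The molecule is a methyl group on a secondary amine nitrogen, a methylene group on the other side of that nitrogen, and a cyano group on the methylene carbon. What differs between the channels is which of these bonds is touched.

In channel 4 a methyl hydrogen goes to the neighbouring nitrogen: C3-H3a breaks and N5-H3a forms, giving `[CH2-:3][NH2+:5]CC#N`. Channel 2 splits the skeleton: C3-H3b breaks, N5-C11 breaks and N7-H3b forms, giving `[CH2:3]=[NH:5]` and `[CH2:11]=[C:6]=[NH:7]`; the reacting atoms form a ring of six atoms at the saddle point. Channel 5 gives dihydrogen: C3-H3a breaks, C11-H11 breaks and H3a-H11 forms. Channel 3 turns the cyano group round: C11-C6 breaks and C11-N7 forms, giving the isocyanide `[C-:6]#[N+:7][CH2:11]NC`. Channel 1 is the counterpart of channel 4 on the methylene side: C11-H11 breaks and N5-H11 forms, giving `C[NH2+][CH-]C#N`.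

How far has each bond come at each saddle point, and how high does each saddle point stand? A word on the measure: bond orders are Wiberg bond orders in the IAO basis, at B3LYP-D3(BJ)/def2-SVP on the data set's geometries.

The hydrogen shift from the methyl group has lengths of 1.11 Å for N5-H3a and 1.44 Å for C3-H3a at the transition state of channel 4. On the shares of change: N5-H3a has made 64% of its change in bond order, and C3-H3a has made 67% of its change in bond order. Overall, the transition state of channel 4 is late.

The fragmentation shows lengths of 1.22 Å for N7-H3b and 1.46 Å for C3-H3b and 2.07 Å for N5-C11 at the transition state of channel 2. For the hydrogen arriving at the cyano nitrogen, N7-H3b has made 65% of its change in bond order. For the two bonds that break, C3-H3b and N5-C11 are about equally far along at the transition state of channel 2, and the transition state of channel 2 is late.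

The saddle point for dihydrogen has lengths of 0.90 Å for H3a-H11 and 1.66 Å for C3-H3a and 1.69 Å for C11-H11 at the transition state of channel 5. On the methyl hydrogen, at the transition state of channel 5, C3-H3a and H3a-H11 are about equally far along. On the two bonds from carbon to hydrogen, C11-H11 and C3-H3a are about equally far along at the transition state of channel 5. Here too, the transition state of channel 5 is late.

The turning cyano group sits at lengths of 2.21 Å for C11-N7 and 2.09 Å for C11-C6 at the transition state of channel 3. Its two bonds to C11 give different shares: C11-C6 has made 68% of its change in bond order, while C11-N7 has made 21% of its change in bond order. As a comparison, at the transition state of channel 3, C11-C6 is further along than C11-N7, and the transition state of channel 3 is central.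

The hydrogen shift from the methylene group has lengths of 1.16 Å for N5-H11 and 1.36 Å for C11-H11 at the transition state of channel 1. The shares: N5-H11 has made 56% of its change in bond order, and C11-H11 has made 62% of its change in bond order. Overall, the transition state of channel 1 is central.

Now the heights. For what comes next, energies are given in electronic energy at ωB97X-D3/def2-TZVP in the gas phase, unless something else is named, and a barrier is counted from the reactant as the data set optimised it. The energies at ωB97X-D3/def2-TZVP are those of the data set of Grambow, Pattanaik and Green; the set checked for each saddle point that the motion of the imaginary mode fits the bonds that change and reports no path followed down from any of them; bond orders, charges and any energy named at B3LYP-D3(BJ)/def2-SVP are ours, on the data set's geometries.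

Channel 4 has an 86.8 kcal/mol barrier in electronic energy at ωB97X-D3/def2-TZVP in the gas phase (above the reactant as the data set optimised it) on channel 4. Channel 2 comes to a 71.2 kcal/mol barrier in electronic energy at ωB97X-D3/def2-TZVP in the gas phase (above the reactant as the data set optimised it) on channel 2. Channel 5 shows a 72.2 kcal/mol barrier in electronic energy at ωB97X-D3/def2-TZVP in the gas phase (above the reactant as the data set optimised it) on channel 5. For channel 3 the calculation finds a 48.6 kcal/mol barrier in electronic energy at ωB97X-D3/def2-TZVP in the gas phase (above the reactant as the data set optimised it) on channel 3. Channel 1 has a 70.7 kcal/mol barrier in electronic energy at ωB97X-D3/def2-TZVP in the gas phase (above the reactant as the data set optimised it) on channel 1.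

Setting two of them side by side, the barrier in electronic energy at ωB97X-D3/def2-TZVP in the gas phase (above the reactant as the data set optimised it) on channel 1, 70.7 kcal/mol, and that on channel 2, 71.2 kcal/mol, are about the same. The spread is a range of 38.2 kcal/mol between the smallest and the largest value of the barrier in electronic energy at ωB97X-D3/def2-TZVP in the gas phase (above the reactant as the data set optimised it) in the series.

Where do the product sides stand? The computed values are, in rising order of the reaction energy in electronic energy at ωB97X-D3/def2-TZVP in the gas phase (between the two sides as the data set optimised them): channel 3, 17.8 kcal/mol; channel 2, 33.5 kcal/mol; channel 1, 43.5 kcal/mol; channel 5, 56.4 kcal/mol; channel 4, 69.7 kcal/mol.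

The verdict: channel 3 has the smallest barrier of the channels told here. Against the methylene hydrogen shift, going from channel 1 to channel 3 lowers the barrier in electronic energy at ωB97X-D3/def2-TZVP in the gas phase (above the reactant as the data set optimised it) by 22.1 kcal/mol, from 70.7 kcal/mol to 48.6 kcal/mol.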